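`Cl[C:1]#[N+:2][O-:6].COC(=O)C1=CC(=O)[CH:4]=[CH:8]C1=O`

Start with what sits at the reacting atoms. C1 carries a chlorine atom and is joined by a triple bond to N2, and N2 carries O6; as drawn, N2 bears the positive charge and O6 the negative one. That is the whole of the chlorine-bearing partner, `Cl[C:1]#[N+:2][O-:6]`: four atoms in a row, with chlorine at one end and O6 at the other. Its partner is a quinone carrying a methyl ester, `COC(=O)C1=CC(=O)[CH:4]=[CH:8]C1=O`. The quinone is a ring of six carbon atoms with two carbonyl groups and two carbon-carbon double bonds. C4 and C8 are the two ends of one of those double bonds, and each carries one hydrogen. C4 has a ring carbonyl group as its neighbour, and C8 has the other ring carbonyl group as its neighbour. The ester group stands on the remaining double bond, on the carbon joined to the carbonyl group next to C8. The far end of that double bond carries a hydrogen and is joined to the carbonyl group next to C4.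

In this one step, C1-C4 forms and O6-C8 forms, while C1-N2 drops to a double bond and C4-C8 drops to a single bond. The product, `COC(=O)C1=CC(=O)[C@H:4]2[C:1](Cl)=[N:2][O:6][C@H:8]2C1=O`, has a new ring of five atoms attached to the old ring of six. The two rings share C4 and C8. The chlorine stays on C1, and O6 stands between N2 and C8. The drawn charges are gone. C4 and C8 each keep their hydrogen and their neighbouring carbonyl group, and both are drawn as stereocentres. The ester group and the double bond that carries it stay in the six-membered ring, outside the new ring.

As drawn, this reaction is a 1,3-dipolar cycloaddition of a nitrile oxide to an alkene; a card of that class is counted over 54 such reactions that we have computed ourselves, each with a path that joins its two ends; all of them pair a nitrile oxide with a doubly activated cyclic alkene. The level is ωB97M-V/def2-TZVP//B3LYP-D3(BJ)/def2-SVP in the gas phase, the energies are electronic, and a barrier counts from the separated molecules. From 5.1 kcal/mol to 12.6 kcal/mol run the middle eight tenths of the card's barriers; the median of all is 7.4 kcal/mol. The card's test on itself: each member is left out in turn and given the median of the others; the mean absolute error is 2.3 kcal/mol, and 56% of the estimates lie within two kcal/mol. For this reaction the estimate, the median of the other members, is 7.5 kcal/mol. Computed for this reaction itself, the barrier is 5.5 kcal/mol. Among the card's barriers this one lies inside the span that holds eight of ten. The estimate missed by 2.0 kcal/mol, too high; that is about as large as the card's mean error of 2.3 kcal/mol. At the saddle point, for C1-C4 the card's middle eight tenths run from 2.11 Å to 2.24 Å, the card's estimate is 2.16 Å, the calculated length 2.24 Å; for O6-C8 the card's middle eight tenths run from 2.20 Å to 2.38 Å, the card's estimate is 2.29 Å, the calculated length 2.34 Å. By how far its bonds have changed, this is an early transition state.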